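`[H]/N=[CH:6]\[CH:9]=O.C/[CH:1]=[CH:3]/C`

Student: How high is the barrier when the alkene slips into the central carbon-carbon bond of the imino-aldehyde, and what does the transition state look like?

Tutor: Let me begin with what somebody thought who saw only the drawn structures. The forecaster pictured a four-centre exchange, in which one sigma bond and one pi bond would be traded for two new sigma bonds. It reasoned that such an arrangement should be thermally disfavoured and should pass through a roughly rectangular four-membered structure. The forecaster thought that the imine and the carbonyl group would twist out of conjugation with each other as the central bond stretches. It reasoned that the nitrogen and the oxygen could take up electron density and so ease the cleavage somewhat. The forecaster argued that the methyl groups would help the alkene to donate toward C6. On balance it expected a very high barrier, since conjugation would be given up and two partial bonds would have to form against an unfavourable orbital arrangement. For the geometry the forecaster expected C9-C6 to be clearly stretched and C1-C6 to be somewhat longer still, since bond formation to the alkene should trail the cleavage slightly. With both changes thought to be midway, the forecaster judged that the transition state would be central.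

Now the names, and then the calculation. To fix them, partner A is `[H]/N=[CH:6]\[CH:9]=O`, which bears C6 and C9, and partner B is `C/[CH:1]=[CH:3]/C`, which bears C1 and C3. As drawn, C3-C9 forms, C1-C6 forms and C9-C6 breaks, and the reacting atoms make a ring of four atoms at the transition state.

Take the geometry of the saddle point, starting with the bond to the imine carbon. The optimised structure has C1-C6 measuring 2.24 Å at the transition state. On this distance, the forecast of 2.15 Å for C1-C6 is 0.09 Å shorter than the calculated value and counts as a hit. The central bond of partner A starts with C9-C6 measuring 1.51 Å at the reactant end of the path, and at the saddle point one finds C9-C6 measuring 1.79 Å at the transition state. The forecast of 2.05 Å for C9-C6 is 0.26 Å longer than the calculated value. The remaining new bond appears with C3-C9 measuring 1.66 Å. With the new bonds so unequal in length, the ring is more lopsided than the roughly rectangular one that the forecaster expected.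

How far have the bonds come? A word on the measures: the bond orders are of Wiberg's kind, in the IAO basis and the charges are IAO charges, at B3LYP-D3(BJ)/def2-SVP. By that count C3-C9 has covered 73% of the way to its product bond order at the transition state, while C1-C6 has covered 23% of the way to its product bond order. For the breaking bond, C9-C6 has covered 40% of the way to its product bond order. Over the set, on average the three forming and breaking bonds stand at 45% of their change in bond order. As to where the saddle point lies on the path, the blind forecast that the transition state would be central holds: the saddle point is central.

That leaves your question about the height. The convention comes before any energy: energies are given in electronic energy at ωB97M-V/def2-TZVP//B3LYP-D3(BJ)/def2-SVP in the gas phase, unless something else is named, and a barrier is counted from the complex of the two partners. The distortion analysis shows that the electronic distortion energy of partner A at B3LYP-D3(BJ)/def2-SVP in the gas phase, 51.0 kcal/mol, is larger than that of partner B, 20.0 kcal/mol. Against this cost stands an electronic interaction energy of -22.5 kcal/mol between the two distorted partners at the transition state at B3LYP-D3(BJ)/def2-SVP in the gas phase. For the climb itself the calculation gives a 55.5 kcal/mol barrier in electronic energy above the complex of the two partners at ωB97M-V/def2-TZVP//B3LYP-D3(BJ)/def2-SVP in the gas phase. Set against that number, the blind forecast of 58.0 kcal/mol for the barrier in electronic energy above the complex of the two partners at ωB97M-V/def2-TZVP//B3LYP-D3(BJ)/def2-SVP in the gas phase lies 2.5 kcal/mol over the calculated value.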